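How high is the barrier of the step drawn below, and what does its transition state look like? The forecaster could see the reaction as drawn, `O=[c:7]1[o:2][n:5][c:4]([CH2:9]c2ccc(-c3ccccc3F)cc2)[o:8]1>>O=[C:7]=[O:2].Fc1ccccc1-c1ccc([CH2:9][N:5]=[C:4]=[O:8])cc1`, and it could see no number of the calculation.

As drawn, from left to right, this step is a loss of carbon dioxide from a dioxazolone to an isocyanate (the Lossen type).

The reactant holds a five-membered ring of C7, O2, N5, C4 and O8. C7 carries a doubly bonded exocyclic oxygen, and C4 carries the methylene carbon C9. C9 stands on a benzene ring, and the position para to it bears an ortho-fluorophenyl group. On the right of the arrow stands carbon dioxide, built from C7, O2 and the exocyclic oxygen. Beside it stands the isocyanate, in which C9 sits on N5, N5 on C4 and O8 on C4. Laying the two sides over each other gives the drawn changes: C9-N5 forms, while C9-C4, N5-O2 and C7-O8 break. One bond forms and three break. C4-O8 and O2-C7 each rise to a double bond.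

The forecaster reasoned that N5-O2 was the weak link and that it would have to stretch considerably before the migrating carbon could reach the nitrogen. It reasoned that the arrival of C9 would stabilize an electron-deficient nitrogen. The forecaster judged the benzyl unit with its biaryl system to be a good migrating group. It expected that group to stabilize positive character along the migration path. The forecaster expected bond breaking to lead the way and to set the price of the barrier. N5-O2 was expected to be well stretched at the transition state. The forecaster expected C9-N5 to be still long there, since migration should trail cleavage. The forecaster concluded that the transition state would be central, with cleavage advanced and migration incomplete.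

Now to the calculation, and to the energy. The level is ωB97M-V/def2-TZVP//B3LYP-D3(BJ)/def2-SVP in the gas phase and the energies are given in electronic energy, unless something else is named; a barrier is counted from the reactant at its lowest located minimum. The climb from the ring to the top of the path comes out as a barrier of 41.8 kcal/mol in electronic energy above the reactant at its lowest located minimum at ωB97M-V/def2-TZVP//B3LYP-D3(BJ)/def2-SVP in the gas phase. The blind forecast of 32.0 kcal/mol for the barrier in electronic energy above the reactant at its lowest located minimum at ωB97M-V/def2-TZVP//B3LYP-D3(BJ)/def2-SVP in the gas phase lies 9.8 kcal/mol under the calculated value. For the whole step, from the ring to carbon dioxide and the isocyanate, the calculation has a reaction energy in electronic energy between the separate, relaxed molecules of the two sides at ωB97M-V/def2-TZVP//B3LYP-D3(BJ)/def2-SVP in the gas phase that comes to -35.2 kcal/mol.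

Next come the distances, beginning with the weak link of the forecast. Along the path the stretch runs from N5-O2 at 1.41 Å at the reactant end of the path to N5-O2 at 1.93 Å at the transition state. The forecast of 1.85 Å for N5-O2 is 0.08 Å shorter than the calculated value and counts as a hit. The approach of the migrating carbon ends with C9-N5 at 1.45 Å at the product end of the path, and on the way it passes C9-N5 at 2.24 Å at the transition state. The forecast of 2.15 Å for C9-N5 is 0.09 Å shorter than the calculated value and counts as a hit. Two broken bonds remain. The ring bond at the carbonyl carbon runs from C7-O8 at 1.39 Å at the reactant end of the path to C7-O8 at 2.15 Å at the transition state. The bond that holds the migrating group on the ring runs from C9-C4 at 1.49 Å at the reactant end of the path to C9-C4 at 1.58 Å at the transition state.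

Distances alone leave open how far each bond has come, and the electron count comes in here. By bond order is meant the Wiberg bond order in the IAO basis, by charge the IAO charge, at B3LYP-D3(BJ)/def2-SVP. The two fragments take shape in the computed structure with a bond order of 1.68 for O2-C7 at the transition state and a bond order of 1.51 for C4-O8. Charge moves onto the ring oxygens: the path takes O8 from O8 with a charge of -0.30 e at the reactant end of the path to O8 with a charge of -0.48 e at the transition state, and O2 from O2 with a charge of -0.22 e at the reactant end of the path to O2 with a charge of -0.30 e at the transition state.

How far along, then, is each of the four drawn bonds? C7-O8 has made 81% of its change in bond order, and N5-O2 has made 65% of its change in bond order. C9-C4 has made 21% of its change in bond order, and C9-N5 has made 12% of its change in bond order. On average the four forming and breaking bonds stand at 44% of their change in bond order, with a synchronicity of 0.58 at the transition state for the step as a whole. The blind forecast that the transition state would be central holds: the saddle point is central.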